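`CO/[CH:1]=[CH:3]/[CH:7]=[CH:5]/C.N#C[C:4]#[CH:9]>>CO[C@@H:1]1[CH:3]=[CH:7][C@H:5](C)[C:4](C#N)=[CH:9]1`

`C/[CH:5]=[CH:7]/[CH:3]=[CH:1]/CO.N#C[C:4]#[CH:9]>>C[C@@H:5]1[CH:7]=[CH:3][C@H:1](CO)[CH:9]=[C:4]1C#N`

One class holds both reactions shown: taken from left to right as drawn, either one is a Diels-Alder reaction with an alkyne as the dienophile.

The one change between the two: the methoxy member carries a methoxy group on C1, the hydroxymethyl member a hydroxymethyl group on C1. The left-hand side of each reaction holds two molecules. One is an open-chain diene, with C1, C3, C7 and C5 in a row, two double bonds and a methyl group on C5. The other is the alkyne, with a cyano group on C4 and a hydrogen on C9. The right-hand side of each holds one molecule, a six-membered ring of C1, C3, C7, C5, C4 and C9. For both reactions alike, C5-C4 and C1-C9 form. C3-C1 and C5-C7 each drop to a single bond, and C7-C3 rises to a double bond. C4-C9, a triple bond on the left, is a double bond on the right. In the methoxy member the group's oxygen is bonded directly to C1. In the hydroxymethyl member a methylene carbon is bonded to C1, and the oxygen stands on that carbon, two bonds from C1. On both sides the changed group sits on C1, an atom whose bonds change: a chain end on the left, a ring atom on the right.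

The reaction energies compared are electronic ones, from the single level B3LYP-D3(BJ)/def2-SVP; a difference of 1.0 kcal/mol or less is too close to call; above that, the lower reaction energy is the more negative or less positive one; one definition serves both members: right-hand side less left-hand side, taken between the separate, relaxed molecules of the two sides; the structures of reactants and products were optimised once, in the gas phase, and both media use them.

The methoxy member's reaction energy in the gas phase amounts to -59.1 kcal/mol, the hydroxymethyl member's to -65.9 kcal/mol; the two differ by 6.8 kcal/mol, with the hydroxymethyl member the lower.

For the reaction energy in a conductor-like polarizable continuum model of acetonitrile the calculation returns -58.1 kcal/mol for the methoxy member and -65.4 kcal/mol for the hydroxymethyl member, so that the hydroxymethyl member lies 7.3 kcal/mol lower.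

The difference, the hydroxymethyl member's reaction energy less the methoxy member's, is itself a reaction energy: that of a formal exchange, the hydroxymethyl member's reaction run forwards and the methoxy member's run backwards.

On going from the gas phase to the conductor-like model of acetonitrile the reaction energy of the methoxy member shifts by +1.0 kcal/mol, the one of the hydroxymethyl member by +0.5 kcal/mol; with its sign, the difference is -6.8 kcal/mol before and -7.3 kcal/mol after the change, 0.5 kcal/mol apart.

Within the class (67 counted pairs from 89 reactions), the median shift of a reaction energy is 1.1 kcal/mol in size, the median change of a difference 0.4 kcal/mol; eight in ten differences change by 0.9 kcal/mol or less; ranking is possible in the gas phase for 53 pairs: in the conductor-like model of acetonitrile the ranking comes out the same in 46, opposite in none, too close to call in 7; this pair was itself counted.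

In the case of one more pair from this class, take the difference as it stands in the gas phase and use that value in the conductor-like model of acetonitrile: eight pairs out of ten stay within 0.9 kcal/mol; in 46 of the 53 ranked pairs the lower member stays the same; one reaction energy alone shifts by 1.1 kcal/mol in the median, at least double the 0.4 kcal/mol of a difference; the counts compare one setting with the other and give no verdict on the continuum model.

This pair: a change of 0.5 kcal/mol in the difference, within the 0.9 kcal/mol that covers eight pairs in ten; in the gas phase as in the conductor-like model of acetonitrile, the lower reaction energy belongs to the hydroxymethyl member.

How often such an estimate holds was counted on some computed cases of the class; for further cases it may hold less often.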